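`[CH:3]#[CH:2].C1CC1O[BH:5]OC1CC1>>C1CC1O[B:5](OC1CC1)[CH:3]=[CH2:2]`

`[CH:3]#[CH:2].CCO[BH:5]OCC>>CCO[B:5](OCC)[CH:3]=[CH2:2]`

Read from left to right, both reactions drawn here are of one class: each is a hydroboration of an alkyne by a free monomeric borane, boron and hydrogen adding to one side over four centres.

The single change between the two structures lies in the group on oxygen: the cyclopropyl member has a cyclopropyl group where the ethyl member has an ethyl group. A cyclopropyl group is a saturated ring of three carbon atoms; an ethyl group is an open chain of two. In each member the borane carries this group twice, once on each of its two oxygen atoms. Both oxygen atoms are bonded to B5, which also bears H5. B5 gains one bond and loses another, while each oxygen keeps the bonds it has, and the changed group stands on that oxygen, one atom away from B5. The other molecule is ethyne in both reactions: C3 and C2 are joined by a triple bond, and each carries one hydrogen. Two bonds form and one breaks: C3-B5 forms, C2-H5 forms, and B5-H5 breaks. C3-C2 drops to a double bond. The products are vinylboronic esters, the dicyclopropyl ester for the cyclopropyl member and the diethyl ester for the ethyl member.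

No structure is optimised anew for either level: the geometries are those of B3LYP-D3(BJ)/def2-SVP; at 1.0 kcal/mol or less a gap counts as too close to call; both members' barriers are counted from the separated molecules; electronic energy and the gas phase hold for every barrier here. For the cyclopropyl member the barrier at M06-2X/def2-TZVP is 31.9 kcal/mol, for the ethyl member it is 36.3 kcal/mol; the cyclopropyl member's is the lower by 4.4 kcal/mol. The barriers at ωB97M-V/def2-TZVP are 31.6 kcal/mol for the cyclopropyl member and 36.1 kcal/mol for the ethyl member; the cyclopropyl member's is the lower by 4.5 kcal/mol. With the change of level the cyclopropyl member's barrier moves by -0.3 kcal/mol and the ethyl member's by -0.2 kcal/mol; the ethyl member's barrier less the cyclopropyl member's makes a gap of +4.4 kcal/mol before the change and of +4.5 kcal/mol after, a move of 0.1 kcal/mol. Taking the counted pairs of the class together, 44 pairs of 38 reactions, by size, the median move is 0.3 kcal/mol for a barrier and 0.2 kcal/mol for a gap, and eight gaps of ten move by 0.4 kcal/mol or less; where the gap is called at M06-2X/def2-TZVP, in 26 pairs, the order holds at ωB97M-V/def2-TZVP in 23, turns in none and is too close to call in 3; this pair is among those counted. Where a further pair of the class comes in, take the gap at M06-2X/def2-TZVP as the estimate of the gap at ωB97M-V/def2-TZVP, usually to within 0.4 kcal/mol; a barrier by itself moves by 0.3 kcal/mol in the median, more than a gap (0.2 kcal/mol) but less than twice as far; the 0.4 kcal/mol comes from the spread of the gaps' moves and holds nothing of the error of either level. For this pair the gap's move is 0.1 kcal/mol: within the 0.4 kcal/mol of eight in ten; the pair's order holds: the cyclopropyl member has the lower barrier at M06-2X/def2-TZVP and at ωB97M-V/def2-TZVP.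

How often such an estimate holds was counted on some computed cases of the class; for further cases it may hold less often.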